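Start with the ring as drawn, `CC(C)C[C@@H:7]1[CH:4]=[CH:8][CH2:1][S:6]1(=O)=O`: five atoms, with S6 carrying two oxygens and bonded to both C7 and C1. C7 is the substituted carbon, bearing the isobutyl group and one hydrogen. C1 is a plain methylene. C4 and C8 hold the ring's double bond, with C4 attached to C7 and C8 attached to C1.

The step is `CC(C)C[C@@H:7]1[CH:4]=[CH:8][CH2:1][S:6]1(=O)=O>>CC(C)C/[CH:7]=[CH:4]\[CH:8]=[CH2:1].O=[S:6]=O`. C7-S6 breaks and C1-S6 breaks, and the sulfur leaves as `O=S=O`. C7-C4 rises to a double bond, C8-C1 rises to a double bond, and C4-C8 drops to a single bond, which gives the diene `C=C/C=C\CC(C)C`.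

Anyone planning to make that diene this way has plain questions. How high is the barrier to losing the sulfur dioxide? What is the reaction energy? How far do those two numbers differ from one level of theory to the next?

The saddle point and the minima on both sides were optimised at B3LYP-D3(BJ)/def2-SVP, and every other level here is a single point on those structures. Barriers are counted from the reactant at its lowest located minimum; unless something else is named they are given in electronic energy, in the gas phase, at B3LYP-D3(BJ)/def2-SVP. On that footing the calculation gives a 24.7 kcal/mol barrier in electronic energy above the reactant at its lowest located minimum at B3LYP-D3(BJ)/def2-SVP in the gas phase. For the whole change it finds a reaction energy of 10.2 kcal/mol in electronic energy between the separate, relaxed molecules of the two sides at B3LYP-D3(BJ)/def2-SVP in the gas phase.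

Now the other levels, beginning with B3LYP/6-31G(d). The step carries a 25.1 kcal/mol barrier in electronic energy above the reactant at its lowest located minimum at B3LYP/6-31G(d)//B3LYP-D3(BJ)/def2-SVP in the gas phase. Its overall balance is a reaction energy of 3.6 kcal/mol in electronic energy between the separate, relaxed molecules of the two sides at B3LYP/6-31G(d)//B3LYP-D3(BJ)/def2-SVP in the gas phase. Set beside the starting number, going from B3LYP-D3(BJ)/def2-SVP to B3LYP/6-31G(d)//B3LYP-D3(BJ)/def2-SVP, in electronic energy in the gas phase, moves the barrier, counted from the reactant at its lowest located minimum, by 0.5 kcal/mol, which counts as about the same.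

Next comes PBE0-D3(BJ)/def2-TZVP, another functional with another basis set. The step now carries a 36.2 kcal/mol barrier in electronic energy above the reactant at its lowest located minimum at PBE0-D3(BJ)/def2-TZVP//B3LYP-D3(BJ)/def2-SVP in the gas phase. The overall balance is a reaction energy of 24.6 kcal/mol in electronic energy between the separate, relaxed molecules of the two sides at PBE0-D3(BJ)/def2-TZVP//B3LYP-D3(BJ)/def2-SVP in the gas phase. In terms of the shift, going from B3LYP-D3(BJ)/def2-SVP to PBE0-D3(BJ)/def2-TZVP//B3LYP-D3(BJ)/def2-SVP, in electronic energy in the gas phase, raises the barrier, counted from the reactant at its lowest located minimum, by 11.5 kcal/mol.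

Three levels remain, one functional with three basis sets, and I take them in turn. The ring opening carries a 33.1 kcal/mol barrier in electronic energy above the reactant at its lowest located minimum at ωB97X-D/def2-SVP//B3LYP-D3(BJ)/def2-SVP in the gas phase, and the overall balance is a reaction energy of 13.9 kcal/mol in electronic energy between the separate, relaxed molecules of the two sides at ωB97X-D/def2-SVP//B3LYP-D3(BJ)/def2-SVP in the gas phase. As a shift, going from B3LYP-D3(BJ)/def2-SVP to ωB97X-D/def2-SVP//B3LYP-D3(BJ)/def2-SVP, in electronic energy in the gas phase, raises the barrier, counted from the reactant at its lowest located minimum, by 8.4 kcal/mol.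

The second basis set brings a 33.2 kcal/mol barrier in electronic energy above the reactant at its lowest located minimum at ωB97X-D/6-311+G(d,p)//B3LYP-D3(BJ)/def2-SVP in the gas phase, along with a reaction energy of 12.8 kcal/mol in electronic energy between the separate, relaxed molecules of the two sides at ωB97X-D/6-311+G(d,p)//B3LYP-D3(BJ)/def2-SVP in the gas phase. Again as a shift, going from B3LYP-D3(BJ)/def2-SVP to ωB97X-D/6-311+G(d,p)//B3LYP-D3(BJ)/def2-SVP, in electronic energy in the gas phase, raises the barrier, counted from the reactant at its lowest located minimum, by 8.5 kcal/mol.

The third basis set brings a 37.3 kcal/mol barrier in electronic energy above the reactant at its lowest located minimum at ωB97X-D/def2-TZVP//B3LYP-D3(BJ)/def2-SVP in the gas phase, along with a reaction energy of 16.9 kcal/mol in electronic energy between the separate, relaxed molecules of the two sides at ωB97X-D/def2-TZVP//B3LYP-D3(BJ)/def2-SVP in the gas phase. The last shift to note is this one: going from B3LYP-D3(BJ)/def2-SVP to ωB97X-D/def2-TZVP//B3LYP-D3(BJ)/def2-SVP, in electronic energy in the gas phase, raises the barrier, counted from the reactant at its lowest located minimum, by 12.6 kcal/mol.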